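In `[CH:9]#[CH:5].c1ccc2c(c1)O[B:7]([Cl:4])O2>>c1ccc2c(c1)O[B:7](/[CH:9]=[CH:5]\[Cl:4])O2`, which bonds have to be made and which broken? C9-B7 and C5-Cl4 form, and B7-Cl4 breaks. As drawn, from left to right, this step is a haloboration of an alkyne, boron and the halogen adding to one side over four centres. What are the two molecules? On the left you have ethyne: C9 and C5 are joined by a triple bond, and each carries one hydrogen and nothing else. Its partner is a chloroborane. Look at B7: it has three neighbours, Cl4 and two oxygens. Those two oxygens tie it into a five-membered ring, whose other two atoms are neighbouring carbons of a benzene ring. Does the drawing carry any formal charge? Every atom is neutral as drawn, on both sides of the arrow. What do you find in the product? C9 now bears B7 and C5 bears Cl4, and C9-C5 is a double bond. The drawing puts boron and chlorine cis to each other across that double bond. On geometries from B3LYP-D3(BJ)/def2-SVP throughout: electronic energies in the gas phase, with barriers from the separated molecules. Between M06-2X/def2-TZVP and ωB97M-V/def2-TZVP this step's barrier moves by -2.4 kcal/mol: from 34.5 kcal/mol to 32.1 kcal/mol. The 53 steps of its class computed alike show -2.4 kcal/mol in the median for that change, eight of ten between -3.1 kcal/mol and -1.9 kcal/mol: this step lies inside that span. What carries over to a next step computed alike is the barrier at M06-2X/def2-TZVP plus the class's median, with an allowance of 0.7 kcal/mol, as an estimate of the barrier at ωB97M-V/def2-TZVP: of the steps counted, eight of ten or more bear that out. This step's own barriers, 34.5 kcal/mol at M06-2X/def2-TZVP and 32.1 kcal/mol at ωB97M-V/def2-TZVP, differ by 2.4 kcal/mol; the class's median added gives a sum of 32.1 kcal/mol, 0.0 kcal/mol away: within the allowance. This step is itself among the 53 steps counted.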